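Which bonds change in this step? Take a ketone beside an epoxide ring, together with an iron dihydride: `Cc1ccc([C@@H]2O[C@@H]2[C:1](c2ccc3c(c2)CCCC3)=[O:4])cc1.[FeH2:6]<-1<-2(<-[NH:5](CC[P]2(C)C)CC[P:2]1(C)C)<-[C-]#[O+]>>Cc1ccc([C@@H]2O[C@@H]2[C@H:1](c2ccc3c(c2)CCCC3)[O-:4])cc1.[FeH+:6]<-1<-2(<-[P](CC[NH:5]1CC[P:2]2(C)C)(C)C)<-[C-]#[O+]`. As the drawing has it, C1-H6a forms, and Fe6-H6a breaks. As drawn, the step is a hydride transfer from iron to a carbonyl carbon, which gives an ion pair. Arrows in the drawing mark ligands that give both electrons of the bond. The coordinates and energies were produced by OrbMol v2 (a neural network potential). The two drawn molecules make up a single complex at the start. What sits on the metal? In the starting complex Fe6 bears carbon monoxide and an amine pincer with two dimethylphosphino arms. On Fe6 you also find the hydrides H6b and H6a, and N5 carries H5. Look at C1, and you find it bonded to O4, to the epoxide ring and to an aromatic ring fused to a saturated ring.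

The forecaster had the structures, the type of step, the method and a remark on the start, but no number. The forecaster read H6b and H6a as sitting opposite each other on iron, each pushing against the other's hold on the metal, which made H6a unusually hydridic. Carbon monoxide drew some density away, it reasoned, yet the two electron-rich phosphine arms and the amine donor kept iron rich enough for Fe6-H6a to give up its hydride readily. It judged C1 a fairly good electrophile, with the epoxide ring withdrawing inductively while the fused aryl ring donated a little and conjugation cost something to lose. The decisive feature, in its view, was H5 on N5, whose hydrogen bond to O4 was to strengthen sharply as charge built on O4, above all in the gas phase, where nothing surrounds the ions to support separated charge. It expected that contact to turn the ion pair into a tightly bound alkoxide near a cationic iron centre with an open site and to keep the saddle point low. The path outside the coordination sphere needed no ligand loss, the forecaster noted, leaving the bending of C1 out of plane and the stretching of Fe6-H6a as the main costs, with charge separation still taking its share. It placed the end somewhat uphill and the saddle point central or slightly late, with H6a well on its way.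

What did the calculation find? All three points were computed with paired spins, as a singlet. OrbMol v2 imitates ωB97M-V/def2-TZVPD, and a small network taught at this level on similar steps corrected its electronic energies. The electronic energies contain no zero-point energy, while a hydrogen moves in this step. The measure is gas-phase electronic energy, from the starting minimum. The path runs over a saddle point 4.3 kcal/mol above the start. The barrier starts from one arrangement and conformer of the partners, and a lower one may exist. The guess of 10.0 kcal/mol for the barrier ended up 5.7 kcal/mol too high. End minus start comes to -0.5 kcal/mol, and the two count as level.

What does the saddle point look like? C1-H6a comes to 1.62 Å at the saddle point, and Fe6-H6a comes to 1.65 Å at the saddle. The guess of 1.62 Å for C1-H6a at the saddle point met the computed value, and the forecast of 1.68 Å for Fe6-H6a in the transition state lay 0.03 Å too long. O4···H5 is 1.78 Å at the saddle, and N5-H5 is 1.03 Å at the saddle. At the transition state O4-C1 reads 1.25 Å, and at the transition state Fe6-H6b measures 1.54 Å. Fe6-N5 is 2.06 Å in the transition structure, and Fe6-P2 stands at 2.20 Å at the saddle. No bond lengths are given for the start and the end, as too few were checked.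

And after the step? The step ends at an ion pair, in which O4 is held by H5 on N5. The drawing omits it, but at the end H6a is still held by Fe6 as well. Just this one step of the cycle was computed.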